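`[Pd+:7]([c:6]1sccc1C([NH:3][C@H]1c2cc(C(=O)C)ccc2OC([C@H]1[OH:8])(C)C)=O)(<-[OH:5][B-:4](O)([c:9]1sccc1)[OH:1])<-[P:2](c1ccccc1)(C)C`

A: Two thiophene rings carry this step: one, with an amide on the carbon beside C6, sits on palladium through C6, and the other sits on boron through C9.

B: Here is the drawing: `[Pd+:7]([c:6]1sccc1C([NH:3][C@H]1c2cc(C(=O)C)ccc2OC([C@H]1[OH:8])(C)C)=O)(<-[OH:5][B-:4](O)([c:9]1sccc1)[OH:1])<-[P:2](c1ccccc1)(C)C>>[Pd:7](<-[P:2](c1ccccc1)(C)C)([c:9]1cccs1)([c:6]1sccc1C([NH:3][C@H]1c2cc(C(C)=O)ccc2OC(C)(C)[C@H]1[OH:8])=O)<-[OH:5][B:4](O)[OH:1]`

A: The step is the transmetalation of an aryl boronate to palladium.

B: Besides C6, palladium holds O5, a hydroxyl of the boronate, which gives both its electrons to Pd7. B4 carries three hydroxyl groups and C9. The phosphine is dimethylphenylphosphine, bound through P2. The amide nitrogen bears H3 and leads to a six-membered oxygen ring fused to a benzene ring with an acetyl group, and the hydroxyl on that oxygen ring bears H8.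

A: C9 already touches Pd7 at the start, though the drawing shows no bond between the two. The origin of both geometries and energies is the neural network potential OrbMol v2.

B: The forecaster, blind to every number, saw the cationic palladium with C9 leaning on it and judged the ring of Pd7, O5, B4 and C9 preorganised, with little reorganisation needed. It reasoned that the electron-rich thiophene and the C9-B4 bond of an anionic boronate made a good nucleophile toward the electrophilic metal, which pointed to a modest barrier. It weighed P2 as weakening the site opposite it, which took back a little of that advantage. At the transition state it pictured C9 as almost bonded to palladium, with the ring tilting its face toward the metal and the bond to boron only partly stretched. For the end it saw a neutral diaryl palladium with a true sigma bond to carbon and neutral trigonal boric acid held through O5, and it judged that the loss of charge separation made the step clearly downhill. It also charged some cost to O5 as a weak donor opposite C6 and to the two aryl groups sitting cis.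

A: Now the calculation. The potential was trained to match ωB97M-V with def2-TZVPD.

B: The bond Pd7-C9 is completed, and C9-B4 is lost. Barriers start from the first minimum, as gas-phase electronic energy.

A: The path crosses a barrier of 8.6 kcal/mol.

B: The path was followed from one initial conformer.

A: On the barrier the forecaster named 9.5 kcal/mol, which is 0.9 kcal/mol too high.

B: The step ends 12.1 kcal/mol below its start. The profile also holds 20.7 kcal/mol for the reverse step.

A: On the end minus the start the forecaster gave -14.0 kcal/mol, which is 1.9 kcal/mol too low. Where does C9 stand at the transition state?

B: At the transition state C9 stands opposite P2, and O5 opposite C6. At the saddle point Pd7-C9 comes to 2.12 Å; it is 2.32 Å in the first minimum and 2.04 Å in the second minimum.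

A: For the forming bond at the saddle point the guess was 2.17 Å, 0.05 Å too long.

B: C9-B4 is 1.65 Å in the first minimum and 2.00 Å in the transition structure.

A: On the breaking bond at the saddle point the forecaster gave 1.85 Å, which is 0.15 Å too short. What do the angles at palladium read?

B: The angle C9-Pd7-O5 reads 76° at the saddle, against 67° in the first minimum and 91° in the second minimum. The angle C6-Pd7-O5 moves from 167° in the first minimum to 167° at the transition state and to 178° in the second minimum.

A: And the other bonds to the metal?

B: Pd7-C6 keeps the value 1.97 Å from start to end. At the transition state Pd7-P2 is 2.30 Å; it is 2.26 Å in the first minimum and 2.34 Å in the second minimum.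

A: What becomes of H3 and H8 around the boron hydroxyl?

B: The contact H3···O1 is 2.2 Å in the first minimum, 2.3 Å in the transition state and 5.9 Å in the second minimum. The contact H8···O1 is 2.0 Å in the first minimum, 3.2 Å at the saddle point and 7.4 Å in the second minimum.

A: This is a single step of the cycle, from a complex taken as formed.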